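Note to self: read the ends of both molecules before anything else. Start with `CC(=O)[N-:6][N+:1](C)=[CH2:4]`. The methylene end C4 is double-bonded to N1, and N1 carries a methyl group. N1 is also bonded to N6, which has a formal negative charge and carries the acetyl group. Then `c1coc([C:7]#[CH:8])c1`: C7 and C8 are joined by a triple bond, the furyl ring sits on C7, and C8 carries one hydrogen.

Two bonds form on each path, and the fork is about which alkyne carbon goes to which end. The path called substituted carbon at carbon runs `CC(=O)[N-:6][N+:1](C)=[CH2:4].c1coc([C:7]#[CH:8])c1>>CC(=O)[N:6]1[N:1](C)[CH2:4][C:7](c2ccco2)=[CH:8]1`. Here C4-C7 and N6-C8 form, and C7 with its furyl group ends up on the methylene carbon C4. The path called substituted carbon at nitrogen runs `CC(=O)[N-:6][N+:1](C)=[CH2:4].c1coc([C:7]#[CH:8])c1>>CC(=O)[N:6]1[N:1](C)[CH2:4][CH:8]=[C:7]1c1ccco1`. Here C4-C8 and N6-C7 form, and C7 with its furyl group ends up on N6. Both products are five-membered rings with two adjacent nitrogens, and the position of the furyl group is what tells them apart. On both paths C4-N1 drops to a single bond and C7-C8 drops to a double bond.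

The forecaster reasoned that C4 would be the strongly electrophilic end. It reasoned that C8 should be the electron-rich end of the alkyne. The forecaster thought that joining C4 to C8 would leave partial positive charge on C7, and that the furan ring should delocalize it. The forecaster argued that pairing C4 with C7 would put that charge on the bare C8 with nothing to stabilize it. The forecaster judged that the cost of the furyl group sitting beside the acetylated N6 would be smaller than this electronic gain. The forecaster expected that the substituted carbon at nitrogen path would have the lower barrier by a clear gap.

Energies from here on: the setting, unless another is named: electronic energy, ωB97M-V/def2-TZVP//B3LYP-D3(BJ)/def2-SVP, the gas phase, with a barrier measured from the separated molecules. On the ordering of the two barriers, the blind forecast that the substituted carbon at nitrogen path would have the lower barrier does not hold: the barrier in electronic energy above the separated molecules at ωB97M-V/def2-TZVP//B3LYP-D3(BJ)/def2-SVP in the gas phase on the substituted carbon at nitrogen path, 11.6 kcal/mol, is higher than that on the substituted carbon at carbon path, 10.1 kcal/mol. The blind forecast of 2.0 kcal/mol for the gap by which the substituted carbon at nitrogen path would lie below the other, both barriers taken in electronic energy above the separated molecules at ωB97M-V/def2-TZVP//B3LYP-D3(BJ)/def2-SVP in the gas phase, came out 3.5 kcal/mol too large. In the calculation, the barrier in electronic energy above the separated molecules at ωB97M-V/def2-TZVP//B3LYP-D3(BJ)/def2-SVP in the gas phase of the substituted carbon at nitrogen path lies 1.5 kcal/mol above that of the substituted carbon at carbon path. The substituted carbon at carbon path is favoured over the substituted carbon at nitrogen path, of the paths computed.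

How far has each path come at its saddle point, and what differs there? By bond order is meant the Wiberg bond order in the IAO basis, by charge the IAO charge, at B3LYP-D3(BJ)/def2-SVP. The two paths are about the same in the mean share of their change in bond order that the two forming bonds have made and the charge on C4, all at the transition state. The transition state is early in both paths. Now the two forming bonds on each path. N6-C8 and C4-C7 are about equally far along at the transition state of the substituted carbon at carbon path, and C4-C8 is further along than N6-C7 at the transition state of the substituted carbon at nitrogen path. On the same question, the synchronicity at the transition state of the substituted carbon at nitrogen path, 0.60, is smaller than that at the transition state of the substituted carbon at carbon path, 0.99.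

Where does the charge on the acetyl-bearing nitrogen stand? The charge on N6 at the transition state of the substituted carbon at nitrogen path, -0.34 e, is more negative than that at the transition state of the substituted carbon at carbon path, -0.31 e.

What about the two products? The reaction energy in electronic energy between the separate, relaxed molecules of the two sides at ωB97M-V/def2-TZVP//B3LYP-D3(BJ)/def2-SVP in the gas phase on the substituted carbon at nitrogen path, -63.0 kcal/mol, is higher than that on the substituted carbon at carbon path, -66.6 kcal/mol.

And the barriers at the level used for the geometries? The barrier in electronic energy above the separated molecules at B3LYP-D3(BJ)/def2-SVP in the gas phase on the substituted carbon at carbon path, 5.0 kcal/mol, and that on the substituted carbon at nitrogen path, 5.4 kcal/mol, are about the same.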